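Which bonds have to be made and which broken in `C1CCC(/[CH:8]=[CH:9]/[CH2:7][N:2]=[N+:3]=[N-:6])C1>>C1CCC([C@@H:8]([N:6]=[N+:3]=[N-:2])[CH:9]=[CH2:7])C1`, and what do the two sides of this step look like?

The bond N6-C8 has to be made and the bond N2-C7 has to be broken. As drawn, from left to right, this step is a [3,3]-sigmatropic shift of an allylic azide (Winstein rearrangement). The reactant is a cyclopentane with one side chain of three carbons, and that chain ends in an azide group. Reading the labels along the chain, the ring carbon carries C8, C8 is doubly bonded to C9, and C9 is joined to C7. The double bond is drawn trans. C7 is a methylene carbon, and it holds the azide group through N2, with N3 in the middle of the nitrogen chain and N6 at its open end. The product is an isomer of the reactant. Its C8 carries the cyclopentyl ring, one hydrogen, the azide group and a vinyl group, and that carbon is drawn as a stereocentre of one configuration. In the product's azide group, N6 is the nitrogen bound to carbon and N2 stands at the open end. C7-C9 rises to a double bond and C9-C8 drops to a single bond. C7 is now the methylene end of the vinyl group, and C9 is its inner carbon, with one hydrogen.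

By reaction energy is meant the difference between the reactant and the product, each at its lowest located minimum; the two levels differ in how the energy is computed, not in the structures: the geometries are those of B3LYP-D3(BJ)/def2-SVP; all energies are electronic energies in the gas phase. At M06-2X/def2-TZVP this step's reaction energy is -0.1 kcal/mol; at ωB97M-V/def2-TZVP it is -0.3 kcal/mol: a shift of -0.2 kcal/mol. Among the 108 steps counted for this class, the median shift is -0.7 kcal/mol and eight of ten fall between -1.0 kcal/mol and -0.1 kcal/mol; among those counted, this step lies inside that span. For a further step of this class, take 0.7 kcal/mol off the value at M06-2X/def2-TZVP, and the result estimates that step's reaction energy at ωB97M-V/def2-TZVP, usually to within 0.6 kcal/mol, as far as that span reaches from the median; what the margin covers is the shift's spread among the counted steps, not the error of either level. Worked on this step, -0.1 kcal/mol less 0.7 kcal/mol makes -0.8 kcal/mol; at ωB97M-V/def2-TZVP the calculation gives -0.3 kcal/mol, 0.5 kcal/mol away, inside the margin.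

How often such an estimate holds was counted on some computed cases of the class; for further cases it may hold less often.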